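`C=[C:6](/[CH:4]=[CH:9]\[NH2:7])[CH3:3]`

A: On C6 sit a methyl group, C3, and a methylene end, and C6 is also joined to C4. C4 is double-bonded to C9, and C9 carries the amino group, N7, which holds the hydrogen H7. So H7 stands at one end of the chain N7, C9, C4, C6, and the methyl carbon C3 hangs on C6 at the other.

B: And the step as drawn?

A: It is `C=[C:6](/[CH:4]=[CH:9]\[NH2:7])[CH3:3]>>[CH4:3].[H]/[N:7]=[CH:9]/[CH:4]=[C:6]=C`.

B: Then which bonds have to change?

A: C3-H7 forms, N7-H7 breaks and C3-C6 breaks. N7-C9 rises to a double bond, C4-C9 drops to a single bond, and C6-C4 rises to a double bond. C3 leaves with H7 as methane. In the other fragment two double bonds meet at C6. At the transition state the reacting atoms form a ring of six atoms: H7, N7, C9, C4, C6 and C3.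

B: What would one expect from these structures alone?

A: The forecaster reasoned that a methyl carbon would make a poor hydrogen acceptor. It argued that nitrogen would hold its hydrogen firmly. The forecaster thought that C3-C6 would have to be largely broken before the hydrogen could settle on C3.

B: Which bond would change earlier, in that reasoning?

A: The forecaster concluded that C3-C6 would change earlier than N7-H7. The forecaster thought that the hydrogen would cross late. One would expect a path in two stages.

B: And the position of the transition state, or its height?

A: The forecaster reasoned that the products would be less stable than the reactant, so the transition state should lie late. It judged that expelling methane would be hard. The forecaster thought that the conjugation in the chain would lower the cost somewhat, but it still expected a hard step. It guessed a value for the barrier from that.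

B: Let us follow the path then. What are the terms?

A: Unless something else is named, an energy here is an electronic energy at B3LYP-D3(BJ)/def2-SVP in the gas phase, and a barrier is counted from the minimum at the reactant end of the path. Bond orders are Wiberg bond orders in the IAO basis and charges are IAO charges.

B: Where should the eye go on the climb?

A: To the three bonds around H7 and C3. In the calculation, 50% into the stretch of the path in which the bonds change, the electronic energy at B3LYP-D3(BJ)/def2-SVP in the gas phase stands at 74.8 kcal/mol above the minimum at the reactant end of the path; C3-H7 is 1.54 Å long (bond order 0.26), N7-H7 is 1.15 Å long (0.63), C3-C6 is 2.27 Å long (0.47).

B: Where does the transition state lie, and how high is it?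

A: The transition state comes at 55% of the stretch of the path in which the bonds change. The climb to it comes out as a barrier of 77.1 kcal/mol in electronic energy above the minimum at the reactant end of the path at B3LYP-D3(BJ)/def2-SVP in the gas phase. Beside it stands a barrier of 80.6 kcal/mol in electronic energy above the minimum at the reactant end of the path at ωB97M-V/def2-TZVP//B3LYP-D3(BJ)/def2-SVP in the gas phase. On the height, the blind forecast of 68.0 kcal/mol for the barrier in electronic energy above the minimum at the reactant end of the path at B3LYP-D3(BJ)/def2-SVP in the gas phase lies 9.1 kcal/mol under the calculated value. The blind forecast that the transition state would be late does not hold: judged by how far the bond changes have come, the transition state is central.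

B: Do the bonds change together or one after the other?

A: Take C3-C6 against the two bonds at H7. C3-C6 is further along than N7-H7 at the transition state, and at the transition state, C3-H7 is less advanced than C3-C6. Over the whole stretch, C3-C6 reaches half of its change at 48% of the stretch of the path in which the bonds change, N7-H7 reaches half of its change at 55% of that stretch, and C3-H7 reaches half of its change at 57% of that stretch. As for the sequence, the blind forecast that C3-C6 would change before N7-H7 along the path has the numbers leaning in its favour: they put C3-C6 ahead, though not by enough on every measure for a firm call. The forecast that the path would run in two stages does not hold: the path runs in one stage.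

B: What should we look at past the saddle?

A: The same three bonds, close to the end of the stretch. Along the computed path, 97% into the stretch of the path in which the bonds change, the electronic energy at B3LYP-D3(BJ)/def2-SVP in the gas phase stands at 50.1 kcal/mol above the minimum at the reactant end of the path; C3-H7 is 1.09 Å long (bond order 0.88), N7-H7 is 1.82 Å long (0.07), C3-C6 is 2.62 Å long (0.03). At 97% of that stretch the path is not yet at its end: the energy there lies 16.6 kcal/mol above the minimum at the product end of the path. The calculation gives a reaction energy of 33.5 kcal/mol in electronic energy between the minima at the two ends of the path at B3LYP-D3(BJ)/def2-SVP in the gas phase.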